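`COC(=O)C[N:3]=[N+:1]=[N-:4].C[C:6](C)=[CH2:2]`

What does exchanging one group on C6 of the alkene do to the addition of an azide across its double bond?

The single change sits on C6: the methyl member carries two methyl groups there, and the hydroxymethyl member carries one methyl group and one hydroxymethyl group. A hydrogen of one methyl group has been replaced by a hydroxyl group, and nothing else differs. The azide is `COC(=O)C[N:3]=[N+:1]=[N-:4]` in both reactions, with an ester group on the carbon bound to N3. The alkenes are `C=C(C)C` and `C=C(C)CO`. With labels, the hydroxymethyl member is drawn as `COC(=O)C[N:3]=[N+:1]=[N-:4].C[C:6](CO)=[CH2:2]>>COC(=O)C[N:3]1[N:1]=[N:4][CH2:2][C@:6]1(C)CO` and the methyl member as `COC(=O)C[N:3]=[N+:1]=[N-:4].C[C:6](C)=[CH2:2]>>COC(=O)C[N:3]1[N:1]=[N:4][CH2:2][C:6]1(C)C`.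

Reading the labels, N3 and N4 are the two ends of the azide, with N1 between them, and C6 and C2 are the two ends of the alkene double bond. N3-C6 forms and N4-C2 forms in the same step, C6-C2 drops to a single bond, and N3-N1 drops to a single bond. The product holds a five-membered ring of N3, N1, N4, C2 and C6. The changed group therefore stands directly on an atom that gains a bond, while C2, its neighbour, carries two hydrogens.

This leaves four questions. How high is the barrier in each member, what happens at the reacting atoms, how evenly do the two new bonds change, and where does the step end?

What follows is electronic energy at ωB97M-V/def2-TZVP on geometries from B3LYP-D3(BJ)/def2-SVP in the gas phase, with each barrier counted from the separated molecules, wherever nothing else is named. The calculation finds that going from the methyl member to the hydroxymethyl member lowers the barrier in electronic energy above the separated molecules at ωB97M-V/def2-TZVP//B3LYP-D3(BJ)/def2-SVP in the gas phase by 5.2 kcal/mol, from 20.2 kcal/mol to 15.0 kcal/mol.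

Now the two transition states. By bond order is meant the Wiberg bond order in the IAO basis, by charge the IAO charge, at B3LYP-D3(BJ)/def2-SVP. How far along the path do they stand? The transition state is early in both members.

The changed group stands on C6. The next bond to ask about is N3-C6, and the atom to look at is its nitrogen end. What charge does N3 carry at the transition state? The charge on N3 at the transition state of the methyl member, -0.23 e, is more positive than that at the transition state of the hydroxymethyl member, -0.26 e.

What of the second new bond, N4-C2, and of the remaining reacting atoms? The two members are about the same in the mean share of their change in bond order that the two forming bonds have made, the charge on N4, the charge on C6 and the charge on C2, all at the transition state.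

How evenly do the two new bonds change? The synchronicity at the transition state of the hydroxymethyl member, 0.82, is smaller than that at the transition state of the methyl member, 0.88.

Where does the step end once the ring has closed? As computed, the reaction energy in electronic energy between the separate, relaxed molecules of the two sides at ωB97M-V/def2-TZVP//B3LYP-D3(BJ)/def2-SVP in the gas phase for the hydroxymethyl member, -37.2 kcal/mol, is lower than that for the methyl member, -30.7 kcal/mol.

How far does the effect on the barrier hang on the method? Here the barrier in electronic energy above the separated molecules at B3LYP-D3(BJ)/def2-SVP in the gas phase for the methyl member, 13.4 kcal/mol, is higher than that for the hydroxymethyl member, 6.5 kcal/mol.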